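`[BH3-:4][NH3+:7].c1ccc(/[N:1]=[CH:9]/c2ccco2)cc1`

A phenyl ring sits on N1 and a furan ring on C9 in the reaction `[BH3-:4][NH3+:7].c1ccc(/[N:1]=[CH:9]/c2ccco2)cc1>>[BH2:4][NH2:7].c1ccc([NH:1][CH2:9]c2ccco2)cc1`. As drawn, from left to right, this step is a transfer of two hydrogens from an amine borane to an imine. The amine borane is `[BH3-:4][NH3+:7]`: one boron atom, B4, and one nitrogen atom, N7, joined by a single bond. B4 bears three hydrogens and a formal negative charge, and N7 bears three hydrogens and a formal positive charge. Two of these six hydrogens are named here after the atoms they start on: H4 on B4 and H7 on N7. The imine is `[CH:9](=[N:1]\c1ccccc1)/c1ccco1`, with a double bond between C9 and N1 and no formal charge. Besides the furan ring, C9 bears one hydrogen, and the furan ring is attached through its carbon next to the ring oxygen. Besides the phenyl ring, N1 bears no further group and no hydrogen. The furan ring has five members, four carbons and one oxygen; the phenyl ring has six carbons. H7-N7 breaks and H7-N1 forms, so the hydrogen on the nitrogen of the amine borane ends on the imine nitrogen. B4-H4 breaks and H4-C9 forms, so the hydrogen on boron ends on the imine carbon. C9-N1 drops to a single bond. No bond of the furan ring or the phenyl ring is among those that change. The new amine is `c1ccc([NH:1][CH2:9]c2ccco2)cc1`: N1 bears the former H7, and C9 is a methylene carbon with the former H4 as its second hydrogen. The other product is `[BH2:4][NH2:7]`, in which B4 and N7 each bear two hydrogens and neither atom has a formal charge. Both barriers count from the separated molecules, at B3LYP-D3(BJ)/def2-SVP, with geometries and harmonic frequencies of that level, as ideal gases at 298.15 K and 1 atm each; in this class two molecules meet at the saddle point. The Gibbs free energy of activation is the electronic barrier plus the changes in zero-point energy and thermal enthalpy, plus the entropy term, which is minus the temperature times the change in entropy. A correction of +9.3 kcal/mol leads from 5.8 kcal/mol in electronic energy to 15.1 kcal/mol in free energy. By itself the entropy term is +11.9 kcal/mol: two molecules that moved freely are one unit at the saddle point, and that motion is now vibration. Four in five of 51 counted reactions of the class show a correction from +9.1 kcal/mol to +11.7 kcal/mol, median +10.0 kcal/mol; here it lies inside that range. Adding 10.0 kcal/mol to the electronic barrier of each of these reactions gave the one in free energy to within 1.7 kcal/mol in at least four cases in five: the margin to keep. This reaction's own sum, 15.8 kcal/mol, misses the computed 15.1 kcal/mol by 0.7 kcal/mol: inside the margin.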